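Let us start with what the drawing gives us. The diene `[CH2:6]=[CH:3]/[CH:8]=[CH:1]/Cl` carries a chlorine on C1, one of its two termini, and C6 at the other end is a plain methylene. The alkene partner `[CH2:2]=[CH:7]C(N)=O` has the primary amide group on C7, and C2 is its unsubstituted end. In the product `NC(=O)[C@H:7]1[CH2:6][CH:3]=[CH:8][C@H:1](Cl)[CH2:2]1` a six-membered carbocycle has closed. C6-C7 forms and C1-C2 forms. C6-C3, C8-C1 and C7-C2 each drop to a single bond, and C3-C8 rises to a double bond. The reacting atoms make a ring of six at the saddle point, with the diene s-cis and the approach exo.

How high is the climb? The forecaster reasoned that the amide carbonyl pulls electron density out of the alkene. It thought the chlorine should do little for the diene, pulling inductively while giving back weakly. The forecaster judged the pair moderately activated and guessed its gas-phase barrier accordingly. For the reaction energy, the forecaster argued that two pi bonds are traded for two sigma bonds, which should release much energy. It expected lost conjugation in both partners to take a little of that back.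

Now we need a convention: what follows is electronic energy at ωB97M-V/def2-TZVP on geometries from B3LYP-D3(BJ)/def2-SVP in the gas phase wherever nothing else is named, with each barrier counted from the separated molecules. For this saddle point the calculation gives a 17.1 kcal/mol barrier in electronic energy above the separated molecules at ωB97M-V/def2-TZVP//B3LYP-D3(BJ)/def2-SVP in the gas phase. On the climb, then, the blind forecast of 20.0 kcal/mol for the barrier in electronic energy above the separated molecules at ωB97M-V/def2-TZVP//B3LYP-D3(BJ)/def2-SVP in the gas phase came out 2.9 kcal/mol too high. Across the whole step we get a reaction energy of -49.2 kcal/mol in electronic energy between the separate, relaxed molecules of the two sides at ωB97M-V/def2-TZVP//B3LYP-D3(BJ)/def2-SVP in the gas phase. The blind forecast of -40.0 kcal/mol for the reaction energy in electronic energy between the separate, relaxed molecules of the two sides at ωB97M-V/def2-TZVP//B3LYP-D3(BJ)/def2-SVP in the gas phase came out 9.2 kcal/mol too high.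

We keep the geometries and change the level: on the geometries optimised at B3LYP-D3(BJ)/def2-SVP, the saddle point's and those of the minima on both sides, the barrier in electronic energy above the separated molecules in the gas phase comes to 10.7 kcal/mol at B3LYP-D3(BJ)/def2-SVP, 14.6 kcal/mol at B3LYP-D3(BJ)/def2-TZVP, 16.9 kcal/mol at ωB97X-D/6-311+G(d,p), 18.6 kcal/mol at ωB97X-D/def2-TZVP and 17.1 kcal/mol at ωB97M-V/def2-TZVP. Taking the shifts one at a time, set against B3LYP-D3(BJ)/def2-SVP, B3LYP-D3(BJ)/def2-TZVP//B3LYP-D3(BJ)/def2-SVP raises the barrier, counted from the separated molecules, by 3.9 kcal/mol, both in electronic energy in the gas phase. With the next functional, set against B3LYP-D3(BJ)/def2-SVP, ωB97X-D/6-311+G(d,p)//B3LYP-D3(BJ)/def2-SVP raises the barrier, counted from the separated molecules, by 6.2 kcal/mol, both in electronic energy in the gas phase. With the same functional in the other basis, set against B3LYP-D3(BJ)/def2-SVP, ωB97X-D/def2-TZVP//B3LYP-D3(BJ)/def2-SVP raises the barrier, counted from the separated molecules, by 7.9 kcal/mol, both in electronic energy in the gas phase.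

The medium comes at the end. In toluene, going from the gas phase to a conductor-like polarizable continuum model of toluene at B3LYP-D3(BJ)/def2-SVP, in electronic energy, raises the barrier, counted from the separated molecules, by 1.1 kcal/mol, and going from the gas phase to the SMD (solvation model based on density) continuum model of toluene at B3LYP-D3(BJ)/def2-SVP, in electronic energy, moves the barrier, counted from the separated molecules, by 0.8 kcal/mol, which counts as about the same. In acetonitrile, going from the gas phase to a conductor-like polarizable continuum model of acetonitrile at B3LYP-D3(BJ)/def2-SVP, in electronic energy, raises the barrier, counted from the separated molecules, by 1.9 kcal/mol, and going from the gas phase to the SMD (solvation model based on density) continuum model of acetonitrile at B3LYP-D3(BJ)/def2-SVP, in electronic energy, raises the barrier, counted from the separated molecules, by 1.3 kcal/mol.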